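In `C[C:5](=[O:8])[C:1](c1cccnc1)=[C:7]=[O:2].C[C:6](C(F)(F)F)=[O:4]>>C[C:5]1=[C:1](c2cccnc2)[C:7](=[O:2])[O:4][C@:6](C)(C(F)(F)F)[O:8]1` two bonds have to be made, O8-C6 and C7-O4, and no pair of bonded atoms comes apart; every other change is a change of bond order. The first reactant is an acyl ketene. Its C1 carries the pyridine ring, is joined to the acetyl carbon C5 and is doubly bonded to C7, which is in turn doubly bonded to O2. C5 holds a methyl group and the carbonyl oxygen O8. The second reactant is trifluoroacetone, whose carbonyl carbon C6 holds a methyl group, a trifluoromethyl group and the oxygen O4. Both new connections run between the two molecules: O8 of the acetyl group goes to C6, and O4 goes to the ketene carbon C7. The chain O8, C5, C1, C7 of the first reactant and the pair O4, C6 of the second are thereby closed into a single ring. Following the ring atom by atom gives the remaining changes. C6-O4 drops to a single bond, so C6 carries four single bonds, to O8, O4, the methyl carbon and the trifluoromethyl carbon. These are four different groups, and the product is drawn as one mirror form of a stereocentre at C6. At the acetyl end, O8-C5 drops to a single bond and C5-C1 rises to a double bond. At the ketene end, C1-C7 drops to a single bond. O2 stays doubly bonded to C7, and C7 also carries O4, so the ketene carbon is the carbonyl carbon of a ring ester in the product. The product is thus a six-membered ring of C5, C1, C7, O4, C6 and O8, with a double bond between C5 and C1, the methyl group on C5 and the pyridine ring on C1. How high is the barrier to these changes? Energies are electronic, at B3LYP-D3(BJ)/def2-SVP; the barrier is counted from the complex of the two partners; each number in a solvent rests on single points at the gas-phase geometries and is set against the gas phase; 0.5 kcal/mol or less counts as about the same. The calculation gives the step a barrier of 8.8 kcal/mol in the gas phase. Acetonitrile raises the barrier by 0.3 kcal/mol in the conductor-like model and lowers it by 0.2 kcal/mol in SMD: both count as about the same as in the gas phase. Toluene raises the barrier by 0.2 kcal/mol in the conductor-like model and lowers it by 0.4 kcal/mol in SMD: both count as about the same as in the gas phase. In the conductor-like model the barrier comes out about the same in acetonitrile and in toluene: 0.1 kcal/mol apart. By charge is meant the IAO charge. The labelled atoms are, as drawn, C1, C5, C6, C7, O2, O4 and O8: O8-C6 and C7-O4 form, C5-C1 rises to a double bond, and O8-C5, C1-C7 and C6-O4 each drop to a single bond, while O2 stays doubly bonded to C7. The labelled atoms bear about as much charge, whatever its sign, at the transition state as at the reactant end of the path. Of every 100 steps computed alike whose labelled atoms bear about as much charge, signs aside, at the transition state, acetonitrile in the conductor-like model lowers the barrier in 47, leaves it about the same in 35 and raises it in 18: this step is one of the 35 with about the same barrier; in SMD acetonitrile leaves this step's barrier about the same.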